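In `Br[C:5]([CH:1]=[CH2:9])=[CH2:6].COC[C:7](C)=[S:2]>>COC[C@:7]1(C)[CH2:6][C:5](Br)=[CH:1][CH2:9][S:2]1` two bonds have to be made, C6-C7 and C9-S2, and each joins an end of one molecule to an end of the other. The step drawn here, read from left to right, is a hetero-Diels-Alder reaction of a diene with a thiocarbonyl compound.

Which molecules carry these atoms? The diene is a chain of four carbons, C6, C5, C1 and C9, with double bonds C6-C5 and C1-C9 and the single bond C5-C1 between them. C6 and C9 are its methylene ends, bromine sits on the inner carbon C5, and C1 bears one hydrogen. The thiocarbonyl compound has its double bond between C7 and S2, and C7 bears a methyl group and a methoxymethyl group.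

What becomes of the bonds already there? C6-C5 drops to a single bond, C1-C9 drops to a single bond, and C7-S2 drops to a single bond. C5-C1 rises to a double bond. At the saddle point the reacting atoms form a ring of six atoms, exo with methoxymethyl as the reference group.

What is new in the product? It has a six-membered ring with one sulfur atom in it. C7 is now a stereocentre, drawn as one configuration, and S2 is bonded to C7 and C9.

The geometries come from B3LYP-D3(BJ)/def2-SVP; the barriers, electronic energies in the gas phase, count from the separated molecules. Between B3LYP-D3(BJ)/def2-SVP and ωB97M-V/def2-TZVP this step's barrier moves by +7.3 kcal/mol: from 4.1 kcal/mol to 11.4 kcal/mol. In its class 148 steps are computed alike, median move +6.1 kcal/mol; eight of ten of those steps lie between +3.9 kcal/mol and +7.2 kcal/mol: this step lies over the upper end of that span. Take what B3LYP-D3(BJ)/def2-SVP gives for the barrier of a next step computed alike, add the class's median, and the result estimates the ωB97M-V/def2-TZVP barrier within an allowance of 2.2 kcal/mol: eight of ten or more of the counted steps lay inside. By themselves this step's two barriers differ by 7.3 kcal/mol; after the median is added the sum, 10.2 kcal/mol, stands 1.2 kcal/mol away, within the allowance; the allowance is the greater distance from the median to an end of the span, so a step past the end nearer the median may still lie within it. This step is not among the 148 steps counted.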